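Question: for the step `C[NH:8][CH2:9][NH:3][CH2:4]C>>[NH:3]=[CH2:9].C[NH:8][CH2:4]C`, what would somebody foresee from the structures alone for the barrier, for the lengths of C4-N8 and C9-N8 at the saddle point and for the position of the transition state, and what does the calculation give?

The forecaster could see the drawn structures, the list of bonds that change, the level of theory and the medium. It could see no energy, no distance and no bond order. The structures themselves say this much. The reactant `C[NH:8][CH2:9][NH:3][CH2:4]C` has the methylene carbon C9 between two nitrogen atoms, N3 and N8. N3 carries the ethyl group through C4, and N8 carries a methyl group. On the product side stand two molecules, `[NH:3]=[CH2:9]` and `C[NH:8][CH2:4]C`. Between the two pictures C4-N8 forms, C4-N3 breaks and C9-N8 breaks, while C9-N3 rises to a double bond. The four reacting atoms N8, C9, N3 and C4 make a ring of four at the saddle point.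

The forecaster reasoned that a saturated carbon handed from one nitrogen to the other inside so small a ring would have to keep partial bonds to both nitrogens at once. It thought that the overlap in such an arrangement would be poor. The forecaster argued that the alkyl groups on the nitrogens would give little help. It reasoned that the lone pair on N3 would assist the cleavage at C9 but could not make up for the cost of the four-centre arrangement. The barrier was therefore expected to lie above those of ordinary polar steps. On geometry, the forecaster assumed that the forming bond to C4 and the breaking bond at C9 would be stretched to a like extent. From that it concluded that the transition state should be central.

Now the calculation, geometry first. The saddle point shows lengths of 2.11 Å for C4-N8 and 2.39 Å for C4-N3 and 1.51 Å for C9-N8 at the transition state. Distances alone leave open how much bonding remains, and for that a definition is needed: the charges are IAO charges and the bond orders are of Wiberg's kind, in the IAO basis, at B3LYP-D3(BJ)/def2-SVP on the data set's geometries. Around the migrating carbon the calculation gives a bond order of 0.42 for C4-N8 at the transition state and a bond order of 0.43 for C4-N3. Around the methylene carbon it gives a bond order of 0.89 for C9-N8 and a bond order of 1.16 for C9-N3. On how far each bond to C4 has changed: C4-N8 stands at 41% of its change in bond order, and C4-N3 stands at 58% of its change in bond order. For the bond at the methylene carbon, C9-N8 stands at 11% of its change in bond order. As an overall measure, on average the three forming and breaking bonds stand at 37% of their change in bond order. The calculation also gives a synchronicity of 0.66 at the transition state. The charges on the two nitrogen atoms come out as a charge of -0.65 e on N3 at the transition state and a charge of -0.27 e on N8.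

The question of height comes next, and a convention goes with it: what follows is electronic energy at B3LYP-D3/TZVP in the gas phase wherever nothing else is named, with each barrier counted from the reactant as the data set optimised it on its own. The RGD1 data set gives the energies, at B3LYP-D3/TZVP; ours, on the set's geometries, are the bond orders and charges, at B3LYP-D3(BJ)/def2-SVP; the set assigned the saddle point to this reaction with a trained classifier, and it reports no path followed from it at a DFT level. For the forward direction the calculation gives a barrier of 83.2 kcal/mol in electronic energy at B3LYP-D3/TZVP in the gas phase (above the reactant as the data set optimised it on its own). Between the two sides it gives a 16.7 kcal/mol reaction energy in electronic energy at B3LYP-D3/TZVP in the gas phase (between the molecules of the two sides, each as the data set optimised it on its own). For the way back it gives a 66.6 kcal/mol reverse barrier in electronic energy at B3LYP-D3/TZVP in the gas phase (above the separate products, each as the data set optimised it on its own).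

The verdicts follow, item by item. On the height: the blind forecast of 58.0 kcal/mol for the barrier in electronic energy at B3LYP-D3/TZVP in the gas phase (above the reactant as the data set optimised it on its own) lies 25.2 kcal/mol under the calculated value. On the forming bond: the blind forecast of 2.05 Å for C4-N8 at the transition state is 0.06 Å shorter than the calculated value and counts as a hit. On the breaking bond at the methylene carbon: the forecast of 2.05 Å for C9-N8 is 0.54 Å longer than the calculated value. On the position of the saddle point: the blind forecast that the transition state would be central does not hold: this is an early transition state.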